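Which groups sit on or next to the reacting atoms in `C[N:2]1[C@H:1]2[C@H]3C[C@@H:4]1[C@H:7]32>>C/[N:2]=[CH:4]\CC1[CH:1]=[CH:7]1`? N2 bears a methyl group and is bonded to C1 and C4. C4 bears one hydrogen and a methylene group. C1 and C7 each bear one hydrogen, and both are bonded to one further carbon, a methine carbon that also bears the methylene group.

The class of this step gathers steps that start from one molecule, drawn from two public data sets and recomputed at one level, in each of which, as here, a carbon-carbon bond breaks, a carbon-nitrogen bond breaks, a carbon-carbon single bond becomes a double bond and a carbon-nitrogen single bond becomes a double bond. The sorting looks at the changing bonds and at which of them share an atom, at nothing beyond in the molecule; the members hold up to 9 non-hydrogen atoms.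

What does the reactant look like as a whole? It is a cage of six ring atoms: N2, C1, C7, C4, the methine carbon and the methylene carbon. N2, C1, C7 and C4 close a four-membered ring. C1, C7 and the methine carbon close a three-membered ring. C7, C4, the methylene carbon and the methine carbon close a second four-membered ring. C7 stands in all three rings.

Which bonds change? C4-C7 breaks and N2-C1 breaks, and these are opposite sides of the ring of N2, C1, C7 and C4. The other two sides, C1-C7 and N2-C4, each rise to a double bond. At the saddle point the reacting atoms form a ring of four atoms.

What is new in the product? It has one ring, the three-membered ring with its double bond C1-C7. On the methine carbon of that ring, the methylene carbon leads to C4, the carbon of the new double bond to N2, which bears the methyl group.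

In this class one molecule passes through the saddle point; its barriers here are measured from the minimum at the reactant end of the path, at B3LYP-D3(BJ)/def2-SVP, on that level's own geometries and harmonic frequencies, the gas ideal at 1 atm, 298.15 K. A Gibbs free energy of activation adds to the electronic barrier the changes in zero-point energy, thermal enthalpy and, times minus the temperature, entropy. This step's barrier is 88.5 kcal/mol in electronic energy and 83.8 kcal/mol in free energy: a correction of -4.7 kcal/mol. A lone molecule gives up neither its translation nor much of its rotation on the way up, so the entropy term stays small: -1.4 kcal/mol. 77 steps counted for the class: a median correction of -3.5 kcal/mol, four in five between -4.7 kcal/mol and -2.2 kcal/mol; this step's correction lies at the lower end of that range. With only the electronic barrier of a further step in hand: take off 3.5 kcal/mol, keep 1.3 kcal/mol as margin; at least four of five counted steps lay inside. Tried on this step: 88.5 kcal/mol with 3.5 kcal/mol taken off comes to 85.0 kcal/mol; the calculation gives 83.8 kcal/mol: 1.2 kcal/mol off, inside the margin.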